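One group is swapped and nothing else. The aldehyde `[O:4]=[CH:9]c1ccccc1Cl` has a 2-chlorophenyl group on C9, and the aldehyde `O=CC(F)F` has a difluoromethyl group on that carbon. Each meets the same chlorofuran, `Cl[c:7]1[cH:1][cH:6][cH:5]o1`, with the chlorine on C7. The 2-chlorophenyl member runs as `Cl[c:7]1o[cH:5][cH:6][cH:1]1.Clc1ccccc1[CH:9]=[O:4]>>Clc1ccccc1[C@H:9]1[C@:7]2(Cl)O[C@@H:5]([CH:6]=[CH:1]2)[O:4]1`, and the difluoromethyl member as `Cl[c:7]1o[cH:5][cH:6][cH:1]1.FC(F)[CH:9]=[O:4]>>FC(F)[C@H:9]1[C@:7]2(Cl)O[C@@H:5]([CH:6]=[CH:1]2)[O:4]1`. Read across the arrows, two bonds form: C7-C9 joins the ring carbon that bears chlorine to the carbonyl carbon, and C5-O4 joins the ring carbon on the other side of the ring oxygen to the carbonyl oxygen. In the same step C9-O4 drops to a single bond, C7-C1 and C6-C5 drop to single bonds, and C1-C6 rises to a double bond. The swapped group sits on C9, an atom that gains a bond, and O4, the atom that takes up the other new bond, is the neighbour of C9.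

What does the swap do to the height of the barrier? Which of the new bonds does it touch, the one at C9 or the one at O4? How evenly do they form, and where does each reaction end?

For the energies, here the level is ωB97M-V/def2-TZVP//B3LYP-D3(BJ)/def2-SVP in the gas phase, energies are told in electronic energy and a barrier is measured from the separated molecules, save where something else is named. In the calculation, from the 2-chlorophenyl member to the difluoromethyl member the barrier in electronic energy above the separated molecules at ωB97M-V/def2-TZVP//B3LYP-D3(BJ)/def2-SVP in the gas phase goes down by 5.2 kcal/mol, from 23.6 kcal/mol to 18.4 kcal/mol. Two other barriers stand beside these two, and the barrier in electronic energy above the separated molecules at B3LYP-D3(BJ)/def2-SVP in the gas phase for the 2-chlorophenyl member, 22.6 kcal/mol, is higher than that for the difluoromethyl member, 16.2 kcal/mol.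

Now to the structures at the top of each barrier. The swapped group stands on C9. The bond to ask about now is C7-C9, the one that C9 itself takes up. C7-C9 at the transition state of the difluoromethyl member, 1.89 Å, is shorter than that bond at the transition state of the 2-chlorophenyl member, 1.97 Å. The neighbouring atom O4 comes next, with its bond to C5. C5-O4 at the transition state of the 2-chlorophenyl member, 1.89 Å, is shorter than that bond at the transition state of the difluoromethyl member, 2.01 Å.

How far have the two bonds come in each member? For that question, bond orders are Wiberg bond orders in the IAO basis, at B3LYP-D3(BJ)/def2-SVP. The mean share of their change in bond order that the two forming bonds have made at the transition state of the 2-chlorophenyl member, 53%, and that at the transition state of the difluoromethyl member, 50%, are about the same. Next, how evenly are the two bonds made? The synchronicity at the transition state of the difluoromethyl member, 0.80, is smaller than that at the transition state of the 2-chlorophenyl member, 0.92. Where on the path do these structures stand? Here the transition state is central in both members. And where does each reaction come out once the new rings are closed? Over the whole step, the reaction energy in electronic energy between the separate, relaxed molecules of the two sides at ωB97M-V/def2-TZVP//B3LYP-D3(BJ)/def2-SVP in the gas phase for the 2-chlorophenyl member, 1.0 kcal/mol, is higher than that for the difluoromethyl member, -5.2 kcal/mol.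

And the C5-O4 distance at the transition state, does it go along with the barrier here?

In this pair the lower barrier in electronic energy above the separated molecules at ωB97M-V/def2-TZVP//B3LYP-D3(BJ)/def2-SVP in the gas phase goes with the longer C5-O4 distance at the transition state.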